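On seeing the two structures, the forecaster thought of a five-membered ring in the making. The reaction in question is this one: `Cl[C:5]#[N+:8][N-:4]c1ccccc1.COC(=O)[CH:3]=[CH2:6]>>COC(=O)[C@H:3]1[N:4](c2ccccc2)[N:8]=[C:5](Cl)[CH2:6]1`. The step drawn here, read from left to right, is a 1,3-dipolar cycloaddition of a nitrile imine to an alkene. Partner A is `Cl[C:5]#[N+:8][N-:4]c1ccccc1`, which bears N4, C5 and N8, and partner B is `[CH2:6]=[CH:3]C(=O)OC`, which bears C3 and C6.

What can be read off the drawing comes next. N4 bears the phenyl group, C5 bears the chlorine, C3 bears the ester group, and C6 is the methylene end of the alkene. Two bonds form: C5-C6 closes one side of the ring and N4-C3 closes the other. C6-C3 drops to a single bond, and C5-N8 drops from a triple to a double bond. What would somebody with only these drawings make of the rest?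

The forecaster reasoned that the ester group pulls electron density out of the double bond and that C6 would be the exposed electrophilic end. It reasoned that C5 would be the more strongly interacting end of partner A and that C5-C6 should form ahead of N4-C3. It expected the end with the phenyl group on N4 and the ester group on C3 to lag. It guessed one distance for each new bond at the transition state, with the carbon-nitrogen distance the longer. The forecaster reasoned that a step in which no bond breaks should release much energy and that its transition state should be early. Long bonds and a ring still open would be the look of that structure. The forecaster judged partner A highly reactive and partner B a good match for it, and it guessed a barrier above the complex of the two partners.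

That leaves four questions for the calculation: two distances, the position of the transition state and the height of the barrier. One matter has to be settled ahead of them all. Is there one saddle point between the complex and the product, or are there several? The path has a single stage, and its saddle point has a single imaginary frequency of 154i cm-1.

So how long are the new bonds at that saddle point? The optimised structure has a C5-C6 distance of 2.41 Å at the transition state. The forecast of 2.20 Å for C5-C6 came out 0.21 Å too short. At the other end of partner A, the same structure has an N4-C3 distance of 2.72 Å. The forecast of 2.55 Å for N4-C3 came out 0.17 Å too short. For comparison, the finished ring has a C5-C6 distance of 1.51 Å at the product end of the path and an N4-C3 distance of 1.47 Å.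

Distances alone leave open how much bonding is present, and a second measure is needed. The bond orders are of Wiberg's kind, in the IAO basis and the charges are IAO charges, at B3LYP-D3(BJ)/def2-SVP. The two new links show a bond order of 0.19 for C5-C6 at the transition state and a bond order of 0.10 for N4-C3. Within the partners, the saddle point has a bond order of 2.02 for C5-N8, a bond order of 1.72 for C6-C3 and a bond order of 1.46 for N8-N4. Measured on the whole path, C5-C6 stands at 16% of its change in bond order, and N4-C3 stands at 8% of its change in bond order. On average the two forming bonds stand at 12% of their change in bond order. The blind forecast that the transition state would be early holds: the transition state is early.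

What is actually moving as the system crosses the saddle point? Of the stretching of the two forming bonds in the imaginary mode, C5-C6 makes up 73%. And does charge pass between the partners on the way there? Partner A has given up 0.06 e of charge at the transition state, and partner B has taken up 0.06 e of charge at the transition state. To see which orbitals could carry it, both sets of frontier levels are needed. Partner A has the HOMO of partner A at -6.1 eV at B3LYP-D3(BJ)/def2-SVP and the LUMO of partner A at -2.4 eV at B3LYP-D3(BJ)/def2-SVP. Partner B has the HOMO of partner B at -7.6 eV at B3LYP-D3(BJ)/def2-SVP and the LUMO of partner B at -1.4 eV at B3LYP-D3(BJ)/def2-SVP. The gap from the HOMO of partner A to the LUMO of partner B at B3LYP-D3(BJ)/def2-SVP, 4.7 eV, is smaller than the gap from the HOMO of partner B to the LUMO of partner A at B3LYP-D3(BJ)/def2-SVP, 5.2 eV.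

That leaves the energy, and a convention has to be fixed ahead of any figure. What follows is electronic energy at ωB97M-V/def2-TZVP on geometries from B3LYP-D3(BJ)/def2-SVP in the gas phase, with each barrier counted from the complex of the two partners, wherever nothing else is named. What does it cost to bend each partner into shape? Partner A needs 4.1 kcal/mol of electronic energy to distort partner A into its transition-state shape at B3LYP-D3(BJ)/def2-SVP in the gas phase. Partner B needs 1.2 kcal/mol of electronic energy to distort partner B into its transition-state shape at B3LYP-D3(BJ)/def2-SVP in the gas phase. Set against these costs stands an electronic interaction energy of -13.2 kcal/mol between the two distorted partners at the transition state at B3LYP-D3(BJ)/def2-SVP in the gas phase. The far end of the path is the next thing to ask about, and there the calculation has a -66.8 kcal/mol reaction energy between the minima at the two ends of the path, in electronic energy at ωB97M-V/def2-TZVP//B3LYP-D3(BJ)/def2-SVP in the gas phase.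

How high, then, is the saddle point itself, and how much does the answer depend on the method? One set of structures, the saddle point and the minima on both sides as optimised at B3LYP-D3(BJ)/def2-SVP, gives a barrier in electronic energy above the complex of the two partners in the gas phase of 1.2 kcal/mol at B3LYP-D3(BJ)/def2-SVP, 3.9 kcal/mol at M06-2X/def2-TZVP, 1.3 kcal/mol at PBE0-D3(BJ)/def2-TZVP, 3.1 kcal/mol at ωB97X-D/def2-SVP and 3.3 kcal/mol at ωB97M-V/def2-TZVP. The blind forecast of 9.5 kcal/mol for the barrier in electronic energy above the complex of the two partners at ωB97M-V/def2-TZVP//B3LYP-D3(BJ)/def2-SVP in the gas phase came out 6.2 kcal/mol too high.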